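The forecaster could see the two drawn structures, the bonds marked as changing, the level and the medium; no energy, no length and no bond order of the calculation was in view. The reactant `C[C:8]1=[N:6][CH:2](O)[NH:7]1` is a ring of four atoms, C8, N6, C2 and N7. C8 carries a methyl group, C2 carries a hydroxyl group and a hydrogen, and N7 carries a hydrogen. In the product `[H]/[N:7]=[C:8](C)/[N:6]=[CH:2]/O` the ring is open. C2-N7 breaks. C8-N6 drops to a single bond, while N7-C8 and C2-N6 each gain double-bond character. The product is thus an open chain running from N7 through C8 and N6 to C2, with the hydroxyl group still on C2.

The forecaster reasoned that this would be an electrocyclic opening of a small ring, akin to the opening of the all-carbon analogue. It reasoned that opening the ring and gaining conjugation should release energy. The forecaster thought that the lone pair of the hydroxyl oxygen could support C2 while the sigma bond lengthens, and that the lone pairs on N6 and N7 could join the reorganising pi system. The barrier was therefore expected to lie somewhat below that of the hydrocarbon case. For the geometry, the forecaster assumed an ordinary single-bond length at the start and the stretch usual for openings of this type at the saddle point. The breaking bond should then stand a little short of that usual value, and the transition state was expected to be central along the bond-breaking coordinate.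

The geometry of the breaking bond comes next. The optimised ring has C2-N7 at 1.51 Å at the reactant end of the path. At the saddle point, where the reacting atoms form a ring of four atoms, the calculation finds C2-N7 at 1.92 Å at the transition state. On this distance, the forecast of 1.95 Å for C2-N7 was 0.03 Å too long, which counts as a hit.

The question that follows is how the electrons have moved at that point. A convention is needed here: by bond order is meant the Wiberg bond order in the IAO basis, by charge the IAO charge, at B3LYP-D3(BJ)/def2-SVP. The breaking bond retains a bond order of 0.49 for C2-N7 at the transition state. Around the ring stand a bond order of 1.20 for C2-N6, a bond order of 1.41 for C8-N6 and a bond order of 1.44 for N7-C8. The charges at the two ends of the breaking bond can be followed as well. For the carbon end the computed values are C2 with a charge of 0.30 e at the reactant end of the path and C2 with a charge of 0.33 e at the transition state. For the nitrogen end they are N7 with a charge of -0.43 e at the reactant end of the path and N7 with a charge of -0.49 e at the transition state. As to the course of the changes, along the path the bonds change in one stage. In terms of progress, C2-N7 has covered 48% of the way to its product bond order at the transition state. The blind forecast that the transition state would be central holds: this is a central transition state.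

What remains is the energy. For all that follows, energies are given in electronic energy at ωB97M-V/def2-TZVP//B3LYP-D3(BJ)/def2-SVP in the gas phase, unless something else is named, and a barrier is counted from the minimum at the reactant end of the path. The opening of the ring comes with a reaction energy of -16.3 kcal/mol in electronic energy between the minima at the two ends of the path at ωB97M-V/def2-TZVP//B3LYP-D3(BJ)/def2-SVP in the gas phase. Two other functionals give a view of the climb on the same geometries. One yields an 11.0 kcal/mol barrier in electronic energy above the minimum at the reactant end of the path at B3LYP-D3(BJ)/def2-SVP in the gas phase. Another yields a 14.3 kcal/mol barrier in electronic energy above the minimum at the reactant end of the path at M06-2X/def2-TZVP//B3LYP-D3(BJ)/def2-SVP in the gas phase. The reference treatment arrives at a 13.3 kcal/mol barrier in electronic energy above the minimum at the reactant end of the path at ωB97M-V/def2-TZVP//B3LYP-D3(BJ)/def2-SVP in the gas phase. Against this value, the blind forecast of 27.0 kcal/mol for the barrier in electronic energy above the minimum at the reactant end of the path at ωB97M-V/def2-TZVP//B3LYP-D3(BJ)/def2-SVP in the gas phase was 13.7 kcal/mol too high.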